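The bonds to be broken in `C[C@:9]1(C2CCC2)[CH2:6][C:8](=O)[O:7]1>>C[C:9](C1CCC1)=[O:7].O=[C:8]=[CH2:6]` are C6-C9 and O7-C8. As drawn, from left to right, this step is a [2+2] cycloreversion of a beta-lactone to a ketene and a carbonyl compound. The reactant `C[C@:9]1(C2CCC2)[CH2:6][C:8](=O)[O:7]1` has a lactone ring of four members, three carbons and one oxygen. In that ring, O7 is bonded to C8 and to C9, C8 carries the exocyclic carbonyl oxygen, and C6 is a methylene carbon between C8 and C9. C9 bears a methyl group and a cyclobutyl group, and it is drawn as a stereocentre. The two cuts divide the ring into two fragments, one holding C9 and O7, the other holding C6 and C8. In the first fragment, C9-O7 rises to a double bond. The product of that fragment is the ketone `C[C:9](=[O:7])C1CCC1`, in which C9 is a carbonyl carbon bearing the methyl and cyclobutyl groups, and the stereocentre of the reactant is gone. In the second fragment, C6-C8 rises to a double bond. The product of that fragment is the ketene `[CH2:6]=[C:8]=O`, in which C8 holds two double bonds, one to C6 and one to the carbonyl oxygen. Barriers are heights above the reactant at its lowest located minimum; barriers are told in electronic energy, at B3LYP-D3(BJ)/def2-SVP; a solvent model enters by single points alone, on the geometries optimised in the gas phase. The barrier of this step is 51.5 kcal/mol in a conductor-like polarizable continuum model of acetonitrile, 51.7 kcal/mol in the SMD (solvation model based on density) continuum model of acetonitrile: the change of model shifts the barrier by +0.2 kcal/mol. In the class as counted, 167 steps, a median shift of +0.5 kcal/mol is found, and a span of +0.3 kcal/mol to +0.8 kcal/mol for eight of ten; this step is one of the counted; it lies below that span. Turning to a further step of this class, its barrier in the conductor-like model of acetonitrile plus 0.5 kcal/mol stands for the one in the SMD model of acetonitrile; the margin on that is 0.3 kcal/mol, the farthest that the span runs from its median; no error of a continuum model is in that margin, only the spread of the shift; with 0.3 kcal/mol of margin on 0.5 kcal/mol, eight cases of ten share the sign of the shift, while its size runs from +0.3 kcal/mol to +0.8 kcal/mol. With this step's own numbers the rule reads 51.5 kcal/mol plus 0.5 kcal/mol, or 52.0 kcal/mol; in the SMD model of acetonitrile the calculation finds 51.7 kcal/mol, so that 0.3 kcal/mol lies between the two, inside the margin; the barrier in the conductor-like model of acetonitrile, left as it is, lies 0.2 kcal/mol from the value computed in the SMD model of acetonitrile: nearer than the rule's estimate; a step past the span's end nearer the median may still be inside the margin, which goes by the longer side.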